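Picture what the forecaster had in hand: the drawn alcohol `[OH:6][CH:1]1CC1`, the two products `[H][H]` and `O=C1CC1`, the list of bonds that change, and the name of the method. What did it lack? Every number: no energy, no distance, no bond order. You are in that position whenever you meet a reaction on the page, so it is worth walking through the case slowly.

Read the structures with me. C1 sits in a ring of three carbon atoms and carries two things outside that ring, the hydrogen H1 and the oxygen O6. O6 in turn carries H6. In the step, C1-H1 breaks, O6-H6 breaks, and H6-H1 forms. O6-C1 rises to a double bond. The four reacting atoms, C1, H1, H6 and O6, are neighbours in sequence, so they close a ring of four atoms at the saddle point.

How did the reasoning go from there? The forecaster reasoned that two bonds must be partly given up while only one new bond and a growing carbonyl pay back. It thought that four atoms in so tight an arrangement could not line up their breaking and forming bonds, so the barrier should be among the costly ones. The forecaster argued that a carbonyl carbon inside a ring of three would make the product side expensive, and that this should add something to the barrier and push the crest toward the products. On geometry, it reasoned that the two hydrogens should already be close to a finished molecule at the crest. The forecaster pictured O6-H6 as stretched past its resting length, but expected C1-H1 to do the greater part of the stretching. With the hydrogen molecule advanced and the carbonyl developed, the forecaster concluded that the transition state would be late.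

Now to the calculation, beginning with geometry. What do the bonds look like at rest? The optimised alcohol has an O6-H6 distance of 0.97 Å at the reactant end of the path and a C1-H1 distance of 1.10 Å. At the top of the path the new bond comes into view, with an H6-H1 distance of 1.00 Å at the transition state, set against an H6-H1 distance of 0.76 Å at the product end of the path. On that distance, the blind forecast of 1.05 Å for H6-H1 at the transition state was 0.05 Å too long, which counts as a hit. And the hydroxyl bond? The saddle point shows an O6-H6 distance of 1.41 Å. The forecast of 1.32 Å for O6-H6 was 0.09 Å too short, which counts as a hit. The third member of the set completes the ring, with a C1-H1 distance of 1.46 Å. The guess that C1-H1 would do the greater part of the stretching does not hold: O6-H6 has stretched further from its resting length.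

Which motion carries the molecule over the crest? The saddle point has a single imaginary frequency of 2098i cm-1. Within that mode, of the stretching of the three forming and breaking bonds in the imaginary mode, O6-H6 makes up 45%, and of the stretching of the three forming and breaking bonds in the imaginary mode, H6-H1 makes up 38%.

How high is the crest? You need a convention for the energies: the level is ωB97M-V/def2-TZVP//B3LYP-D3(BJ)/def2-SVP in the gas phase and the energies are given in electronic energy, unless something else is named; a barrier is counted from the minimum at the reactant end of the path. Three methods were applied to one set of structures, and on the geometries optimised at B3LYP-D3(BJ)/def2-SVP, the saddle point's and those of the minima on both sides, the barrier in electronic energy above the minimum at the reactant end of the path in the gas phase comes to 94.7 kcal/mol at B3LYP-D3(BJ)/def2-SVP, 99.4 kcal/mol at M06-2X/def2-TZVP and 97.4 kcal/mol at ωB97M-V/def2-TZVP. As for the height, the blind forecast of 91.0 kcal/mol for the barrier in electronic energy above the minimum at the reactant end of the path at ωB97M-V/def2-TZVP//B3LYP-D3(BJ)/def2-SVP in the gas phase was 6.4 kcal/mol too low. The far side of the path is given as a reaction energy of 35.0 kcal/mol in electronic energy between the minima at the two ends of the path at ωB97M-V/def2-TZVP//B3LYP-D3(BJ)/def2-SVP in the gas phase.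

How far have the bonds come when the crest is reached? A word on terms: bond orders are Wiberg bond orders in the IAO basis and charges are IAO charges, at B3LYP-D3(BJ)/def2-SVP. Bond by bond, O6-H6 stands at 81% of its change in bond order at the transition state, and C1-H1 stands at 61% of its change in bond order. For the new bond, H6-H1 stands at 28% of its change in bond order. The carbonyl shows a bond order of 1.20 for O6-C1. Across the set, the three forming and breaking bonds have made 56% of their change in bond order on average. Where on the path does the crest stand, then? The blind forecast that the transition state would be late does not hold: the transition state is central.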